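Four bonds have to be made or broken in `O=[S:8]1CCC1.C[C:2](=[O:4])[O:1][OH:9]>>O=[S:8]1(=[O:9])CCC1.C[C:2]([OH:4])=[O:1]`: S8-O9 and H9-O4 form, O9-H9 and O9-O1 break. As drawn, from left to right, this step is an oxidation of a sulfoxide to a sulfone by a peracid. The sulfoxide `O=[S:8]1CCC1` is a four-membered ring of one sulfur and three carbons, with one oxygen on the sulfur. In the peracid `C[C:2](=[O:4])[O:1][OH:9]`, C2 carries the doubly bonded O4 and the singly bonded O1, O1 carries O9, and O9 in turn carries H9. The drawing thus sends O9 from O1 to S8 and H9 from O9 to O4. O4 and O9 are linked through C2 and O1, so H9 passes between two oxygens of the peracid. The sulfone `O=[S:8]1(=[O:9])CCC1` has two oxygens on S8, and in `C[C:2](=[O:1])[OH:4]` O1-C2 rises to a double bond while C2-O4 drops to a single bond. The methyl group on C2 and the ring carbons take part in none of the four bonds. Three of these four meet at O9, so the path is read here from that atom.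

The level is B3LYP-D3(BJ)/def2-SVP in the gas phase and the energies are given in electronic energy, unless something else is named; a barrier is counted from the complex of the two partners. Charges are IAO charges and bond orders are Wiberg bond orders in the IAO basis. Attention goes to O9 and its neighbours S8, O1 and H9: 3% into the stretch of the path in which the bonds change, the electronic energy at B3LYP-D3(BJ)/def2-SVP in the gas phase stands at 7.1 kcal/mol above the complex of the two partners; S8-O9 is 2.42 Å long (bond order 0.08), H9-O4 is 1.75 Å long (0.10), O9-H9 is 0.99 Å long (0.75), O9-O1 is 1.48 Å long (0.89).

Where does the transition state lie? The transition state comes at 41% of the stretch of the path in which the bonds change. The climb to it is a barrier in electronic energy above the complex of the two partners at B3LYP-D3(BJ)/def2-SVP in the gas phase that comes to 14.3 kcal/mol. Beside that figure stands a barrier in electronic energy above the complex of the two partners at ωB97M-V/def2-TZVP//B3LYP-D3(BJ)/def2-SVP in the gas phase that comes to 23.3 kcal/mol. How much of the change in bond order has been made at that place? The four forming and breaking bonds have made 26% of their change in bond order at the transition state, on average: by that measure (under 40% early, over 60% late) it is early; where it lies on the way, in per cent of the stretch, is another measure. Of the two bonds at O9 that break, which has come further at the transition state? At the transition state, O9-H9 is less advanced than O9-O1. How does O9-O1 stand against the new bond S8-O9? At the transition state, O9-O1 is further along than S8-O9. And against the new bond H9-O4? O9-O1 is further along than H9-O4 at the transition state.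

Do the bonds change together or one after the other? Along the path O9-O1 changes before S8-O9, and along the path O9-H9 lags behind O9-O1. Along the path O9-O1 changes before H9-O4. For the two bonds at H9, along the path H9-O4 and O9-H9 change together. Where on the path does each bond reach the middle of its change? O9-O1 is half changed at 41% of the stretch of the path in which the bonds change, and S8-O9 is half changed at 61% of that stretch. At H9, H9-O4 is half changed at 83% of that stretch, and O9-H9 is half changed at 84% of that stretch. Along the path the bonds change in one stage.

The same four bonds, S8-O9, H9-O4, O9-H9 and O9-O1, are read once more on the other side of the transition state: 73% into the stretch of the path in which the bonds change, the electronic energy at B3LYP-D3(BJ)/def2-SVP in the gas phase stands at 6.2 kcal/mol above the complex of the two partners; S8-O9 is 1.80 Å long (bond order 0.69), H9-O4 is 1.50 Å long (0.26), O9-H9 is 1.09 Å long (0.60), O9-O1 is 2.13 Å long (0.17). At 73% of that stretch the path is not yet at its end: the energy there lies 67.8 kcal/mol above the minimum at the product end of the path. The step has a reaction energy of -61.6 kcal/mol in electronic energy between the minima at the two ends of the path at B3LYP-D3(BJ)/def2-SVP in the gas phase. A basis as small as def2-SVP describes oxidised sulfur poorly. This step's reaction energy is better taken from ωB97M-V/def2-TZVP, which on the same geometries gives -77.2 kcal/mol.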